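Which of the four paths by which `C=[N+]1CCC(=O)[N-]1` adds across `C=C(C)S(C)(=O)=O` has the lowest barrier, and what distinguishes their transition states?

Start with the groups on the reacting atoms. In the labelled dipole `O=C1CC[N+:7](=[CH2:8])[N-:1]1`, N1 bears the negative charge and is bonded to the ring carbonyl carbon and to N7. N7 bears the positive charge and holds the methylene end C8 by a double bond. In the labelled alkene `CS(=O)(=O)[C:9](C)=[CH2:6]`, C9 carries a methyl group and the methylsulfonyl group, while C6 is a plain methylene end joined to C9 by the double bond.

Two bonds form on each path, and the fork lies in which two. With the substituted carbon at nitrogen, as in `O=C1CC[N+:7](=[CH2:8])[N-:1]1.CS(=O)(=O)[C:9](C)=[CH2:6]>>CS(=O)(=O)[C@:9]1(C)[N:1]2C(=O)CC[N:7]2[CH2:8][CH2:6]1`, C8-C6 and N1-C9 form and give `C[C@]1(S(C)(=O)=O)CCN2CCC(=O)N21`. With the substituted carbon at carbon, as in `O=C1CC[N+:7](=[CH2:8])[N-:1]1.CS(=O)(=O)[C:9](C)=[CH2:6]>>CS(=O)(=O)[C@@:9]1(C)[CH2:8][N:7]2CCC(=O)[N:1]2[CH2:6]1`, C8-C9 and N1-C6 form and give `C[C@:9]1(S(C)(=O)=O)[CH2:8][N:7]2CCC(=O)[N:1]2[CH2:6]1`. Each of these two pairings comes with an exo and an endo transition state, named by the methylsulfonyl group as the reference group. On all four paths C8-N7 drops to a single bond, and C6-C9 drops to a single bond.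

The forecaster mistook C8 for the main nucleophilic end of the dipole, which in an azomethine imine is the terminal nitrogen, here N1. It expected C6 to be the most electrophilic alkene carbon because the methylsulfonyl group would polarize the double bond. The forecaster argued that N1 would be less sensitive to the fully substituted C9 than the methylene end C8. The forecaster expected that both paths with the substituted carbon at nitrogen would lie below both paths with the substituted carbon at carbon. The forecaster expected that exo would lie below endo in each pair because the methylsulfonyl group would gain little from the endo arrangement.

Unless something else is named, an energy here is an electronic energy at ωB97M-V/def2-TZVP on geometries from B3LYP-D3(BJ)/def2-SVP in the gas phase and a barrier is counted from the separated molecules. As to the ranking of the four paths, the blind forecast that the barriers would rise in the order the exo substituted carbon at nitrogen path, the endo substituted carbon at nitrogen path, the exo substituted carbon at carbon path and the endo substituted carbon at carbon path does not hold: in rising order of the barrier in electronic energy above the separated molecules at ωB97M-V/def2-TZVP//B3LYP-D3(BJ)/def2-SVP in the gas phase: the endo substituted carbon at carbon path, 1.4 kcal/mol; the exo substituted carbon at nitrogen path, 3.3 kcal/mol, and the endo substituted carbon at nitrogen path, 3.4 kcal/mol, about the same; the exo substituted carbon at carbon path, 6.0 kcal/mol.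

The endo substituted carbon at carbon path is favoured over the exo substituted carbon at nitrogen path, of the paths computed. Between those two paths, the barrier in electronic energy above the separated molecules at ωB97M-V/def2-TZVP//B3LYP-D3(BJ)/def2-SVP in the gas phase of the endo substituted carbon at carbon path lies 1.9 kcal/mol below that of the exo substituted carbon at nitrogen path. Beside the endo substituted carbon at nitrogen path, the barrier in electronic energy above the separated molecules at ωB97M-V/def2-TZVP//B3LYP-D3(BJ)/def2-SVP in the gas phase of the endo substituted carbon at carbon path lies 2.0 kcal/mol below that of the endo substituted carbon at nitrogen path. In the calculation, the remaining comparison is with the exo substituted carbon at carbon path: the barrier in electronic energy above the separated molecules at ωB97M-V/def2-TZVP//B3LYP-D3(BJ)/def2-SVP in the gas phase of the endo substituted carbon at carbon path lies 4.6 kcal/mol below that of the exo substituted carbon at carbon path.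

Turning to the products, in rising order of the reaction energy in electronic energy between the separate, relaxed molecules of the two sides at ωB97M-V/def2-TZVP//B3LYP-D3(BJ)/def2-SVP in the gas phase: the endo substituted carbon at nitrogen path, -49.5 kcal/mol, and the exo substituted carbon at nitrogen path, -49.5 kcal/mol, about the same; the exo substituted carbon at carbon path, -47.8 kcal/mol; the endo substituted carbon at carbon path, -46.5 kcal/mol. Does the reaction energy go along with the barrier here?

Among the four paths, in three of the five pairs that differ in both, the lower barrier in electronic energy above the separated molecules at ωB97M-V/def2-TZVP//B3LYP-D3(BJ)/def2-SVP in the gas phase goes with the higher reaction energy between the separate, relaxed molecules of the two sides, in the other two with the lower: the two do not go one way together.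

The next question concerns the transition states themselves. The bond orders are of Wiberg's kind, in the IAO basis, at B3LYP-D3(BJ)/def2-SVP. The transition state is early in all four paths.

Take the exo substituted carbon at nitrogen path. C8-C6 has covered 43% of the way to its product bond order at the transition state of the exo substituted carbon at nitrogen path, and N1-C9 has covered 24% of the way to its product bond order. At the transition state of the exo substituted carbon at nitrogen path, C8-C6 is further along than N1-C9.

The endo substituted carbon at nitrogen path comes next. C8-C6 has covered 45% of the way to its product bond order at the transition state of the endo substituted carbon at nitrogen path, and N1-C9 has covered 24% of the way to its product bond order. At the transition state of the endo substituted carbon at nitrogen path, N1-C9 is less advanced than C8-C6.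

The other pairing of atoms brings the other two bonds into view. C8-C9 has covered 37% of the way to its product bond order at the transition state of the exo substituted carbon at carbon path, and N1-C6 has covered 42% of the way to its product bond order. At the transition state of the exo substituted carbon at carbon path, N1-C6 and C8-C9 are about equally far along. For the endo shape of this pairing, C8-C9 has covered 36% of the way to its product bond order at the transition state of the endo substituted carbon at carbon path, and N1-C6 has covered 42% of the way to its product bond order.

Across the four transition states, in rising order of the synchronicity at the transition state: the endo substituted carbon at nitrogen path, 0.69, and the exo substituted carbon at nitrogen path, 0.71, about the same; the endo substituted carbon at carbon path, 0.92, and the exo substituted carbon at carbon path, 0.94, about the same.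

The shares of the two forming bonds can also be taken as a single figure for each path. The two forming bonds have made 33% of their change in bond order on average at the transition state of the exo substituted carbon at nitrogen path, and the two forming bonds have made 34% of their change in bond order on average at the transition state of the endo substituted carbon at nitrogen path. The two forming bonds have made 40% of their change in bond order on average at the transition state of the exo substituted carbon at carbon path, and the two forming bonds have made 39% of their change in bond order on average at the transition state of the endo substituted carbon at carbon path.

Does this share go along with the barrier?

Among the four paths, in two of the three pairs that differ in both, the lower barrier in electronic energy above the separated molecules at ωB97M-V/def2-TZVP//B3LYP-D3(BJ)/def2-SVP in the gas phase goes with the smaller mean share of their change in bond order that the two forming bonds have made at the transition state, in the other one with the larger: the two do not go one way together; in two further pairs the barrier differs though that share does not.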